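How high is the barrier for this step? I turn to the drawing first. `[CoH:4]<-1(<-[C-]#[O+])(<-[P:3](c2ccccc2)(c2ccccc2)c2ccccc2)(<-[C-]#[O+])<-[CH:1]([C@@H]([C@@H](O)CN)O)=[CH2:5]1>>[Co:4]([CH2:5][CH2:1][C@@H]([C@H](CN)O)O)(<-[P:3](c1ccccc1)(c1ccccc1)c1ccccc1)(<-[C-]#[O+])<-[C-]#[O+]`. On the left I see H4 on Co4. I see C1 and C5 as an alkene, held side-on by Co4. C5 is the end carbon of that alkene. C1 carries a chain with hydroxyl groups, and the chain ends in an amine. In the starting complex Co4 bears triphenylphosphine and two carbon monoxide ligands. On the right I find Co4 tied to C5 by a single bond, and the chain still sits on C1. The step is a hydride shift from cobalt to the inner carbon of a bound alkene. C1-H4 forms while Co4-H4 and Co4-C1 turn into an agostic contact. The moving part is H4, with Co4, C1 and C5 around it. I need numbers for these atoms. Both geometries and energies were obtained with OrbMol v2, which is a neural network potential; OrbMol v2 imitates ωB97M-V/def2-TZVPD, and a small network trained at that level on like steps corrected geometries and energies alike.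

Which spin do I assign to cobalt here? The complex was computed as a singlet at all three points. How many ligand arrangements do I have on the table? One arrangement of the ligands was computed. Did anyone test the hydroxyl groups or the amine? No other reactive group of the molecule was tried.

Now I walk through the shapes. How does the alkene lie against H4? At the start the alkene lies across the line from Co4 to H4, and at the saddle point it is still partly turned. Where does P3 go on the metal? On Co4, P3 starts opposite H4, and at the end it stands beside H4. When does H4 leave Co4? Co4-H4 moves from 1.46 Å in the starting form to 1.49 Å at the top of the barrier and to 1.76 Å in the final form. C1-H4 is 1.63 Å at the top of the barrier and 1.17 Å in the final form. What angle does H4 make on its way? The angle Co4-H4-C1 measures 85° at the top of the barrier. Does C1 stay on the metal? Co4-C1 is 2.11 Å in the starting form, 2.11 Å at the top of the barrier and 2.23 Å in the final form. What happens to the alkene itself? C1-C5 goes from 1.39 Å in the starting form to 1.41 Å at the top of the barrier and to 1.50 Å in the final form. Co4-C5 goes from 2.06 Å at the top of the barrier to 1.96 Å in the final form. And what does the phosphine do? In the starting form Co4-P3 is 2.24 Å, at the top of the barrier 2.18 Å, in the final form 2.18 Å. Does the drawing tell the whole story of the final form? At the end H4 and C1 are held by Co4 in an agostic contact, which the drawing leaves out.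

Now I return to the question I began with. Values are gas-phase electronic energy, measured from the first minimum. My answer is an activation barrier of 6.2 kcal/mol. The path was followed from a single initial conformer. Is the step downhill? The second minimum sits 1.5 kcal/mol below the first. I also read off an activation barrier of 7.7 kcal/mol for the way back. What is left aside for H4? Zero-point energy is left out of the electronic energies, while a hydrogen moves in this step. The drawing fixed which carbon ends on cobalt, and the calculation did not choose it.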